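Groups at the reacting atoms, straight from the drawing: `C[C:2](=[CH2:9])[C:4](c1ccco1)=[N+:8]=[N-:1]>>C[C:2]1=[C:4](c2ccco2)[N:8]=[N:1][CH2:9]1`. As drawn, from left to right, this step is a 1,5-electrocyclisation of a vinyldiazo compound to a 3H-pyrazole. C4 is the diazo carbon: it carries a furan ring, bound through the ring carbon next to the furan oxygen, and it is double-bonded to N8. N8 is drawn with a formal plus charge, and N1, at the end of the chain, with a formal minus charge. Next door, C2 carries a methyl group and is joined to C4 by a single bond. C2 also holds the terminal methylene carbon C9 by a double bond, and C9 bears two hydrogens and nothing else. N1 and C9 are the two chain ends. C9-N1 forms. C9-C2 and C4-N8 each drop to a single bond, and C2-C4 rises to a double bond. New in the product `C[C:2]1=[C:4](c2ccco2)[N:8]=[N:1][CH2:9]1`: a neutral five-membered ring of C2, C4, N8, N1 and C9, in which C9 is a ring methylene bonded to N1, and the methyl group and the furan ring stand on the two ends of the ring's carbon-carbon double bond. Barriers from the reactant at its lowest located minimum, in electronic energy, in the gas phase, on geometries optimised at B3LYP-D3(BJ)/def2-SVP. At B3LYP/def2-SVP this step's barrier is 22.8 kcal/mol, at B3LYP-D3(BJ)/def2-SVP 22.6 kcal/mol: a move by -0.2 kcal/mol. The median move among 99 steps of its class computed alike is -0.3 kcal/mol; between -0.7 kcal/mol and 0.0 kcal/mol fall eight of ten moves: this step lies inside that span. The class's median move, -0.3 kcal/mol, is slight, and the allowance is what counts; the barrier at B3LYP-D3(BJ)/def2-SVP of a next step computed alike is estimated by its barrier at B3LYP/def2-SVP with the class's median added, give or take 0.4 kcal/mol: in eight of ten cases or more a counted step stayed within the allowance. Left as it stands, this step's 22.8 kcal/mol at B3LYP/def2-SVP lies 0.2 kcal/mol from its barrier at B3LYP-D3(BJ)/def2-SVP; the sum comes to 22.5 kcal/mol with the median, 0.1 kcal/mol away: within the allowance. The 99 steps counted include this step.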